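Two carbon atoms carry the reacting groups in `[H]/N=[C:9](/NN/[C:5](C)=[N:7]\[H])[NH2:8]>>[H]/N=[C:9]1/NN[C:5](C)([NH2:8])[NH:7]1`: C9 bears the amino nitrogen N8 and an imino group, and C5 bears a methyl group and the imino nitrogen N7. A class means here the same pattern of bonds that form, break or change their order, between the same elements; its members are steps of two public data sets, computed anew. The reactant is a neutral open chain in which two directly bonded nitrogen atoms, each with one hydrogen, link C9 to C5. C9 is thus bonded to three nitrogen atoms: N8, the nitrogen of its imino group and one atom of the link. C5 is bonded to two nitrogen atoms, N7 and the other atom of the link, and to the methyl carbon. N8 carries two hydrogens and a single bond to C9; N7 carries one hydrogen and a double bond to C5. Each of the two carbons therefore has one double bond to nitrogen, and the one at C5 is among the bonds that change, while the imino group on C9 stays as drawn on both sides. In this step C9-N8 breaks, C5-N8 forms, C9-N7 forms and C5-N7 drops to a single bond, so N8 passes from C9 to C5, and N7 ends up bonded to both carbons. Every hydrogen stays on its nitrogen. At the saddle point C5, N8, C9 and N7 form a ring of four atoms. The product `[H]/N=[C:9]1/NN[C:5](C)([NH2:8])[NH:7]1` is a five-membered ring of C9, N7, C5 and the two linking nitrogen atoms, and C5 now bears the methyl group and the amino group beside its two ring nitrogens. Gas phase, electronic energies, barriers from the minimum at the reactant end of the path; the geometries come from B3LYP-D3(BJ)/def2-SVP. The barrier of this step: 73.3 kcal/mol at M06-2X/def2-TZVP; 71.3 kcal/mol at ωB97M-V/def2-TZVP; the move, -2.0 kcal/mol. That move has a median of -0.8 kcal/mol in its class (101 steps computed alike) and runs from -1.9 kcal/mol to +0.4 kcal/mol in eight of ten: this step lies under the lower end of that span. Add the class's median to a barrier at M06-2X/def2-TZVP: in eight of ten or more of these steps the sum lay within 1.2 kcal/mol of the barrier at ωB97M-V/def2-TZVP; on a next step of the class allow for as much. On this step itself 73.3 kcal/mol with the median added gives 72.5 kcal/mol, 1.2 kcal/mol from the 71.3 kcal/mol at ωB97M-V/def2-TZVP: within that allowance; that allowance is the span's longer side: a step can lie beyond the nearer end of the span and within the allowance; without the median added the miss is 2.0 kcal/mol; this step is itself among the 101 steps counted.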